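I start with the drawing, step by step: `C[SiH:5](C)[O:3]/[C:9](C(F)(F)F)=[CH:2]\[C:6](C1CC1)=[O:8]>>C[SiH:5](C)[O:8]/[C:6](C1CC1)=[CH:2]\[C:9](C(F)(F)F)=[O:3]`. On the left, Si5 sits on O3 and carries two methyl groups and a hydrogen. O3 sits on C9. C9 also carries the trifluoromethyl group and is double-bonded to C2. C2 is joined to C6, and C6 carries a three-membered carbon ring and the carbonyl oxygen O8. On the right, Si5 sits on O8 and O3 is the carbonyl oxygen on C9.

Now I list the changes. O8-Si5 forms and O3-Si5 breaks. C6-C2 rises to a double bond, and C9-O3 rises to a double bond. O8-C6 drops to a single bond, and C2-C9 drops to a single bond.

As drawn, from left to right, this step is a 1,5-shift of a silyl group between the two oxygens of a silyl enol ether of a 1,3-dicarbonyl compound.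

Three questions are open. How high is the saddle point? What happens to that height as I change the kind of energy, the level and the medium? Where does the step end?

I fix my convention before I take any number: barriers are counted from the reactant at its lowest located minimum; unless something else is named they are given in electronic energy, in the gas phase, at ωB97M-V/def2-TZVP//B3LYP-D3(BJ)/def2-SVP. The saddle point comes with an 8.9 kcal/mol barrier in electronic energy above the reactant at its lowest located minimum at ωB97M-V/def2-TZVP//B3LYP-D3(BJ)/def2-SVP in the gas phase.

I keep the same structures and move through the kinds of energy, one at a time. The vibrations at their lowest level give an 8.9 kcal/mol barrier in electronic energy with zero-point energy above the reactant at its lowest located minimum at ωB97M-V/def2-TZVP//B3LYP-D3(BJ)/def2-SVP in the gas phase. Next I take an 8.3 kcal/mol barrier in enthalpy above the reactant at its lowest located minimum at ωB97M-V/def2-TZVP//B3LYP-D3(BJ)/def2-SVP in the gas phase. Then comes a 10.0 kcal/mol barrier in free energy (harmonic, 1 atm) above the reactant at its lowest located minimum at ωB97M-V/def2-TZVP//B3LYP-D3(BJ)/def2-SVP in the gas phase.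

The low modes need a word. The treatment after Grimme places each vibration's entropy between that of a harmonic oscillator and that of a free rotor, closer to the rotor the softer the vibration, while zero-point energy and enthalpy stay harmonic. With that treatment I reach a 9.6 kcal/mol barrier in free energy (low modes after Grimme, 1 atm) above the reactant at its lowest located minimum at ωB97M-V/def2-TZVP//B3LYP-D3(BJ)/def2-SVP in the gas phase.

The standard state is the last item on this line. I note a 10.0 kcal/mol barrier in free energy (harmonic, 1 M) above the reactant at its lowest located minimum at ωB97M-V/def2-TZVP//B3LYP-D3(BJ)/def2-SVP in the gas phase. Beside it I place a 9.6 kcal/mol barrier in free energy (low modes after Grimme, 1 M) above the reactant at its lowest located minimum at ωB97M-V/def2-TZVP//B3LYP-D3(BJ)/def2-SVP in the gas phase.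

Now I hold the geometries still and change the level.

With the saddle point and the minima on both sides kept as optimised at B3LYP-D3(BJ)/def2-SVP, the barrier in electronic energy above the reactant at its lowest located minimum in the gas phase comes to 8.7 kcal/mol at B3LYP-D3(BJ)/def2-SVP, 8.4 kcal/mol at B3LYP/6-31G(d), 8.6 kcal/mol at B3LYP-D3(BJ)/6-31G(d), 9.9 kcal/mol at M06-2X/6-31G(d) and 8.9 kcal/mol at ωB97M-V/def2-TZVP.

I check each one against the geometry's own level. Set against B3LYP-D3(BJ)/def2-SVP, B3LYP/6-31G(d)//B3LYP-D3(BJ)/def2-SVP moves the barrier, counted from the reactant at its lowest located minimum, by 0.2 kcal/mol, which counts as about the same, both in electronic energy in the gas phase. Set against B3LYP-D3(BJ)/def2-SVP, B3LYP-D3(BJ)/6-31G(d)//B3LYP-D3(BJ)/def2-SVP moves the barrier, counted from the reactant at its lowest located minimum, by 0.1 kcal/mol, which counts as about the same, both in electronic energy in the gas phase. Set against B3LYP-D3(BJ)/def2-SVP, M06-2X/6-31G(d)//B3LYP-D3(BJ)/def2-SVP raises the barrier, counted from the reactant at its lowest located minimum, by 1.3 kcal/mol, both in electronic energy in the gas phase.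

The medium comes next, with two continuum models for each of two solvents. Going from the gas phase to a conductor-like polarizable continuum model of acetonitrile at B3LYP-D3(BJ)/def2-SVP, in electronic energy, moves the barrier, counted from the reactant at its lowest located minimum, by 0.3 kcal/mol, which counts as about the same. Going from the gas phase to the SMD (solvation model based on density) continuum model of acetonitrile at B3LYP-D3(BJ)/def2-SVP, in electronic energy, moves the barrier, counted from the reactant at its lowest located minimum, by 0.6 kcal/mol, which counts as about the same. Going from the gas phase to a conductor-like polarizable continuum model of toluene at B3LYP-D3(BJ)/def2-SVP, in electronic energy, moves the barrier, counted from the reactant at its lowest located minimum, by 0.2 kcal/mol, which counts as about the same. Going from the gas phase to the SMD (solvation model based on density) continuum model of toluene at B3LYP-D3(BJ)/def2-SVP, in electronic energy, moves the barrier, counted from the reactant at its lowest located minimum, by 0.3 kcal/mol, which counts as about the same.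

That leaves the last question, where the step ends. The calculation arrives at a reaction energy of 1.7 kcal/mol in electronic energy between the minima at the two ends of the path at ωB97M-V/def2-TZVP//B3LYP-D3(BJ)/def2-SVP in the gas phase. Beside it stands a reaction energy of 0.6 kcal/mol in electronic energy between the minima at the two ends of the path at B3LYP-D3(BJ)/def2-SVP in the gas phase.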